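`[H]/N=[CH:5]/[C:4](=C)C.N[OH:7]`

To be made: C4-H7 and C5-O7. To be broken: O7-H7 and C4-C5. The reaction as drawn is `[H]/N=[CH:5]/[C:4](=C)C.N[OH:7]>>C=[CH:4]C.[H]/N=[CH:5]/[O:7]N`. In this step, as in every member of its class, a carbon-hydrogen bond forms, a carbon-oxygen bond forms, a carbon-carbon bond breaks and a hydrogen-oxygen bond breaks; the members are steps that start from two molecules, all from a public data set and recomputed here. Membership goes by the changing bonds and by which of them share an atom, not by what else the molecules bear; the largest member has 10 non-hydrogen atoms.

Two molecules go in and two come out. The first, `[H]/N=[CH:5]/[C:4](=C)C`, is an unsaturated imine: a carbon-carbon double bond and a carbon-nitrogen double bond joined through the single bond C4-C5. C4 is the alkene carbon on that link. Beyond C5 it carries a methyl group and a double bond to a terminal methylene, and it has no hydrogen of its own. C5 is the imine carbon. Beyond C4 it carries one hydrogen and a double bond to a nitrogen that has its own hydrogen. The second molecule, `N[OH:7]`, is hydroxylamine: O7 bears H7 and an amino group. At the saddle point the reacting atoms C4, C5, O7 and H7 form a ring of four atoms. One product is propene, `C=[CH:4]C`, where C4 now bears the former H7 in the place C5 held. The other is `[H]/N=[CH:5]/[O:7]N`, where C5-O7 is the new bond and the imine carbon now bears an aminooxy group.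

On geometries from B3LYP-D3(BJ)/def2-SVP throughout: electronic energies in the gas phase, with barriers from the separated molecules. This step's barrier reads 76.0 kcal/mol at B3LYP/def2-SVP and 72.0 kcal/mol at B3LYP-D3(BJ)/def2-SVP, a move by -4.0 kcal/mol. In its class, 69 steps computed alike, the same change comes to -4.2 kcal/mol in the median and to between -5.2 kcal/mol and -3.4 kcal/mol in eight of ten: this step lies inside that span. For a next step of this class computed alike, add the class's median to its barrier at B3LYP/def2-SVP and allow 1.0 kcal/mol either way for the barrier at B3LYP-D3(BJ)/def2-SVP: in the class itself that held for eight of ten or more of the steps. Taken as it is, this step's barrier at B3LYP/def2-SVP misses the one at B3LYP-D3(BJ)/def2-SVP by 4.0 kcal/mol; the class's median added gives a sum of 71.8 kcal/mol, 0.2 kcal/mol away: within the allowance. The 69 steps counted include this step.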